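Which bonds change in `COC(=O)[c:5]1c(=O)o[cH:8][cH:9][cH:6]1.CCS[CH:1]=[CH2:3]>>CCS[C@@H:1]1[C@@H:8]2OC(=O)[C@@:5](C(=O)OC)([CH:6]=[CH:9]2)[CH2:3]1`, and how high is the barrier for that step?

Start with the bonds. Two new bonds have to be made, C5-C3 and C8-C1, and no bond is broken outright. C5-C6, C9-C8 and C3-C1 each drop to a single bond, and C6-C9, drawn as a single bond in the ring, rises to a double bond.

Now read the atoms off the structures. The ring partner has six ring atoms, and going round it we meet C5, the carbonyl carbon, the ring oxygen, C8, C9 and C6. C5 carries the methyl ester group and stands next to the ring carbonyl. C8 is bonded to the ring oxygen. C5-C6 and C9-C8 are the two double bonds, joined through C6-C9, so the ring holds a diene of four carbons with its ends at C5 and C8. The other partner is a vinyl sulfide of two carbons: C1 bears the sulfur with its ethyl group, and C3 is the methylene end.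

The drawn product joins C3 to C5 and C1 to C8. The carbon bearing sulfur therefore stands next to the carbon bearing the ring oxygen. C5, C6, C9, C8, C1 and C3 make up a new six-membered carbon ring. C5 and C8 are now bridgeheads, linked by three bridges: C6 and C9, C3 and C1, and the carbonyl carbon with the ring oxygen. C5 has become a quaternary carbon, holding the ester group, the ring carbonyl, C6 and C3. The product as drawn has three stereocentres, at C1, C5 and C8.

That leaves the height of the barrier for this step.

No structure was relaxed in a solvent: each number there rests on single points at the gas-phase geometries and is set against the gas phase; energies are electronic, at B3LYP-D3(BJ)/def2-SVP, the barrier counted from the complex of the two partners; 0.5 kcal/mol or less counts as about the same. For making C5-C3 and C8-C1, the calculation finds a barrier of 26.0 kcal/mol in the gas phase. The conductor-like model lowers the barrier by 0.6 kcal/mol in acetonitrile and lowers it by 0.3 kcal/mol in toluene: the second counts as about the same as in the gas phase. C1 keeps its ethylthio group and C5 keeps its ester group through the step. SMD lowers the barrier by 1.1 kcal/mol in acetonitrile and lowers it by 0.5 kcal/mol in toluene: the second counts as about the same as in the gas phase. For each solvent the two continuum models, the conductor-like one and SMD, give barriers within 0.5 kcal/mol of each other. By charge is meant the IAO charge. The labelled atoms are C5, C6, C9 and C8 of the ring and C1 and C3 of the vinyl group; at them C5-C3 and C8-C1 form, C6-C9 rises to a double bond, and C5-C6, C9-C8 and C3-C1 drop to single bonds. The labelled atoms bear 0.13 e less charge, whatever its sign, at the transition state than at the reactant end of the path. In every 100 steps computed alike whose labelled atoms bear over 0.10 e less charge, signs aside, at the transition state, acetonitrile in the conductor-like model lowers the barrier in 30, raises it in 35 and leaves it about the same in 35: this step belongs to the 30 with the lower barrier; in SMD acetonitrile lowers this step's barrier.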